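Which bonds have to be made and broken in `CC(C)O[C:4]1=[C:3](Cl)[C:6](=[O:7])[C:9](=[O:1])[O:5]1>>CC(C)O[C:4]([C:3](Cl)=[C:6]=[O:7])=[O:5].[C-:9]#[O+:1]`? As drawn, from left to right, this step is a loss of carbon monoxide from a furan-2,3-dione to an alpha-oxoketene. O5-C9 and C9-C6 break. The reactant is one molecule, a five-membered ring holding one oxygen, two adjacent carbonyl carbons and a carbon-carbon double bond. Chlorine sits on C3, and an isopropoxy group sits on C4. The product side has two molecules, and neither contains a ring. Among the atoms of these products, no pair is newly bonded that was unbonded in the reactant. With both of its ring bonds broken, C9 stays attached to O1 alone, and this pair is carbon monoxide. It is drawn with a triple bond C9-O1, a formal minus charge on C9 and a formal plus charge on O1. The other product is an open chain. O5-C4 rises to a double bond, and O5 is then the carbonyl oxygen of an isopropyl ester. C3-C4 drops to a single bond. C6-C3 rises to a double bond, and the atoms C3, C6 and O7 now make up the ketene unit, with the chlorine on its C3 end and the ester carbon C4 attached there as well. Throughout this class one molecule becomes two; geometries, harmonic frequencies and energies are all computed at B3LYP-D3(BJ)/def2-SVP in the gas phase; each reaction energy is the difference between the separate, relaxed molecules of the two sides: what the product side has, less what the reactant side has; each species counts as an ideal gas at 1 atm, 298.15 K. In electronic energy the reaction energy is 13.8 kcal/mol, in free energy -1.8 kcal/mol: this step's correction comes to -15.6 kcal/mol. The entropy term alone comes to -13.2 kcal/mol: two molecules move and turn freely where one did, and what was vibration is now free motion; the rest of the correction, -2.4 kcal/mol, is zero-point energy and thermal enthalpy. Leaving the class aside and counting all 8,144 computed steps in which one molecule becomes two, none larger than 24 non-hydrogen atoms, around a median of -15.1 kcal/mol, four in five of the corrections lie from -17.1 kcal/mol to -13.3 kcal/mol; for a similar step of a class not counted here: take 15.1 kcal/mol off its electronic reaction energy; margin 2.0 kcal/mol. That margin comes from the steps counted, most of which lose a small molecule, and does not hold for every class: many steps that split a molecule take off about 18 kcal/mol. In this one class 350 steps are counted: median correction -15.7 kcal/mol, four fifths of them between -16.2 kcal/mol and -14.9 kcal/mol; the step told here stands inside that range. The reaction energy in free energy of a further step of this class is estimated by its electronic reaction energy less 15.7 kcal/mol, the margin being 0.8 kcal/mol, that range's farthest reach from its median; it is the correction's spread that the margin measures: how accurate the reaction energy is at this level is another matter. This step by the coarser rule: -1.3 kcal/mol, against -1.8 kcal/mol from the calculation, a gap of 0.5 kcal/mol, inside that rule's margin of 2.0 kcal/mol. By the class's rule the estimate is 13.8 kcal/mol less 15.7 kcal/mol, or -1.9 kcal/mol: a gap of 0.1 kcal/mol to the computed -1.8 kcal/mol, inside that rule's margin of 0.8 kcal/mol; the nearer estimate is the class's. On the same geometries the more reliable ωB97M-V/def2-TZVP gives this step an electronic reaction energy of +6.1 kcal/mol.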